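Let us begin with what stands on the board. On the left we draw `[N-:6]=[N+:2]=[O:9]`, a chain of three atoms: N6 at one end with a formal negative charge, N2 in the middle with a formal positive charge, and O9 at the other end. On the right we draw `C/[CH:8]=[CH:1]/OC(F)(F)F`, with a double bond between C8 and C1. C8 carries a methyl group and a hydrogen. C1 carries a hydrogen and the trifluoromethoxy group, joined through that group's oxygen.

The two ends of the chain are N6 and O9, and the two carbons of the double bond are C8 and C1. There are two ways to pair them up, and we write both down. One way joins O9 to the methyl-bearing carbon and N6 to the carbon with the trifluoromethoxy group: `[N-:6]=[N+:2]=[O:9].C/[CH:8]=[CH:1]/OC(F)(F)F>>C[C@@H:8]1[O:9][N:2]=[N:6][C@H:1]1OC(F)(F)F`. Here O9-C8 forms and N6-C1 forms, and we call this the trifluoromethoxy-bearing carbon at nitrogen path. The other way swaps the partners: `[N-:6]=[N+:2]=[O:9].C/[CH:8]=[CH:1]/OC(F)(F)F>>C[C@@H:8]1[N:6]=[N:2][O:9][C@H:1]1OC(F)(F)F`. Here O9-C1 forms and N6-C8 forms, and we call this the trifluoromethoxy-bearing carbon at oxygen path. Each drawn product is a ring of five atoms: C8, C1, N6, N2 and O9. In both drawings, C8-C1 drops to a single bond and O9-N2 drops to a single bond, and the formal charges of the chain are gone.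

Both paths start from the same two molecules, and two new bonds form on each. What do we want to know? How long are the new bonds at each saddle point? How far has each one come there? How high is each barrier? And what separates the two transition states?

For the progress of each bond we need a measure, and the bond orders are of Wiberg's kind, in the IAO basis, at B3LYP-D3(BJ)/def2-SVP.

We take the trifluoromethoxy-bearing carbon at nitrogen path. The optimised structure has lengths of 2.05 Å for O9-C8 and 2.02 Å for N6-C1 at the transition state of the trifluoromethoxy-bearing carbon at nitrogen path. On the progress of these two bonds, O9-C8 has covered 38% of the way to its product bond order, and N6-C1 has covered 45% of the way to its product bond order.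

Now we turn to the trifluoromethoxy-bearing carbon at oxygen path. Here too the reacting atoms form a ring of five atoms at the transition state. The calculation finds lengths of 2.11 Å for O9-C1 and 1.98 Å for N6-C8 at the transition state of the trifluoromethoxy-bearing carbon at oxygen path. For the progress of this pair, O9-C1 has covered 31% of the way to its product bond order, and N6-C8 has covered 47% of the way to its product bond order.

Both saddle points now stand on the board as geometries. Next we want their heights. What follows is electronic energy at ωB97M-V/def2-TZVP on geometries from B3LYP-D3(BJ)/def2-SVP in the gas phase, with each barrier counted from the separated molecules, wherever nothing else is named. In the calculation, from the trifluoromethoxy-bearing carbon at nitrogen path to the trifluoromethoxy-bearing carbon at oxygen path the barrier in electronic energy above the separated molecules at ωB97M-V/def2-TZVP//B3LYP-D3(BJ)/def2-SVP in the gas phase goes down by 1.5 kcal/mol, from 33.0 kcal/mol to 31.5 kcal/mol. With these two barriers written down, the trifluoromethoxy-bearing carbon at oxygen path is favoured over the trifluoromethoxy-bearing carbon at nitrogen path, of the paths computed.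

What separates the two saddle points? We can take it one question at a time. Where does each stand along its own path? The transition state of the trifluoromethoxy-bearing carbon at nitrogen path is central, and the transition state of the trifluoromethoxy-bearing carbon at oxygen path is early. And how do O9-C1 and N6-C8 stand against each other on the trifluoromethoxy-bearing carbon at oxygen path? At the transition state of the trifluoromethoxy-bearing carbon at oxygen path, O9-C1 is less advanced than N6-C8.

Now we turn to the two rings themselves. One has O9 on the methyl-bearing carbon C8, and the other has O9 on C1, the carbon with the trifluoromethoxy group. The computed energies place them side by side: the reaction energy in electronic energy between the separate, relaxed molecules of the two sides at ωB97M-V/def2-TZVP//B3LYP-D3(BJ)/def2-SVP in the gas phase on the trifluoromethoxy-bearing carbon at nitrogen path, -11.8 kcal/mol, is higher than that on the trifluoromethoxy-bearing carbon at oxygen path, -17.1 kcal/mol.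

In the calculation, one further pair of barriers stands beside the two we started from: the barrier in electronic energy above the separated molecules at B3LYP-D3(BJ)/def2-SVP in the gas phase on the trifluoromethoxy-bearing carbon at nitrogen path, 27.6 kcal/mol, is higher than that on the trifluoromethoxy-bearing carbon at oxygen path, 25.9 kcal/mol.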